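`CC(=O)OC[S@:3]([CH2:6][CH:7]=[CH2:2])=[N:9]C(C)=O`

What sits around the reacting atoms? Sulfur S3 carries an acetoxymethyl group and an allyl chain, and it is double-bonded to N9. N9 bears an acetyl group. The allyl chain runs from C6 through C7 to C2, with its double bond drawn between C7 and C2, and C2 is a bare methylene end.

The step is `CC(=O)OC[S@:3]([CH2:6][CH:7]=[CH2:2])=[N:9]C(C)=O>>CC(=O)OC[S:3][N:9](C(C)=O)[CH2:2][CH:7]=[CH2:6]`.

The step drawn here, read from left to right, is a [2,3] rearrangement of an allyl sulfilimine to an N-allyl sulfenamide.

Which bonds change? C2-N9 forms and C6-S3 breaks, while C7-C6 rises to a double bond and C2-C7 and S3-N9 drop to single bonds.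

How hard should this be, and how far downhill? The forecaster expected the groups to make the shift easy. It pictured a well-organized concerted transition state with no intermediate. It reasoned that the nitrogen would be nucleophilic toward the alkene terminus and that the carbon-sulfur bond would give up its electrons readily. The acetyl group on N9 should slightly raise the barrier, since it should make the nitrogen less nucleophilic. The forecaster reasoned that a weak carbon-sulfur bond and a polarized sulfur-nitrogen double bond would be traded for a strong carbon-nitrogen bond and a neutral sulfenamide linkage. Relief of the charge separation should make the step clearly downhill.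

How high is the saddle point? The level is ωB97M-V/def2-TZVP//B3LYP-D3(BJ)/def2-SVP in the gas phase and the energies are given in electronic energy, unless something else is named; a barrier is counted from the reactant at its lowest located minimum. The calculation gives the step a barrier in electronic energy above the reactant at its lowest located minimum at ωB97M-V/def2-TZVP//B3LYP-D3(BJ)/def2-SVP in the gas phase that comes to 22.4 kcal/mol. The blind forecast of 19.0 kcal/mol for the barrier in electronic energy above the reactant at its lowest located minimum at ωB97M-V/def2-TZVP//B3LYP-D3(BJ)/def2-SVP in the gas phase came out 3.4 kcal/mol too low.

From where is that climb counted? The count can also start elsewhere, and the calculation then has a barrier in electronic energy above the minimum at the reactant end of the path at ωB97M-V/def2-TZVP//B3LYP-D3(BJ)/def2-SVP in the gas phase that comes to 21.2 kcal/mol.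

What does the level of theory do to the number? On the geometries optimised at B3LYP-D3(BJ)/def2-SVP, the saddle point's and those of the minima on both sides, the barrier in electronic energy above the reactant at its lowest located minimum in the gas phase comes to 13.1 kcal/mol at B3LYP-D3(BJ)/def2-SVP, 19.1 kcal/mol at M06-2X/6-311+G(d,p), 16.2 kcal/mol at PBE0-D3(BJ)/def2-SVP and 22.4 kcal/mol at ωB97M-V/def2-TZVP. Taking the shifts one at a time, in electronic energy in the gas phase, the change from B3LYP-D3(BJ)/def2-SVP to M06-2X/6-311+G(d,p)//B3LYP-D3(BJ)/def2-SVP raises the barrier, counted from the reactant at its lowest located minimum, by 6.0 kcal/mol. Likewise, in electronic energy in the gas phase, the change from B3LYP-D3(BJ)/def2-SVP to PBE0-D3(BJ)/def2-SVP//B3LYP-D3(BJ)/def2-SVP raises the barrier, counted from the reactant at its lowest located minimum, by 3.1 kcal/mol.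

What does a surrounding continuum do? Going from the gas phase to a conductor-like polarizable continuum model of acetonitrile at B3LYP-D3(BJ)/def2-SVP, in electronic energy, moves the barrier, counted from the reactant at its lowest located minimum, by 0.8 kcal/mol, which counts as about the same, and going from the gas phase to the SMD (solvation model based on density) continuum model of acetonitrile at B3LYP-D3(BJ)/def2-SVP, in electronic energy, moves the barrier, counted from the reactant at its lowest located minimum, by 0.0 kcal/mol, which counts as about the same. In the second solvent, going from the gas phase to a conductor-like polarizable continuum model of toluene at B3LYP-D3(BJ)/def2-SVP, in electronic energy, moves the barrier, counted from the reactant at its lowest located minimum, by 0.5 kcal/mol, which counts as about the same, and going from the gas phase to the SMD (solvation model based on density) continuum model of toluene at B3LYP-D3(BJ)/def2-SVP, in electronic energy, moves the barrier, counted from the reactant at its lowest located minimum, by 0.3 kcal/mol, which counts as about the same.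

Where does the step lead? The rearrangement has a reaction energy of -26.0 kcal/mol in electronic energy between the minima at the two ends of the path at ωB97M-V/def2-TZVP//B3LYP-D3(BJ)/def2-SVP in the gas phase. It also has a reaction energy of -32.8 kcal/mol in electronic energy between the minima at the two ends of the path at B3LYP-D3(BJ)/def2-SVP in the gas phase. The two sides show a reaction energy of -24.9 kcal/mol in electronic energy between the separate, relaxed molecules of the two sides at ωB97M-V/def2-TZVP//B3LYP-D3(BJ)/def2-SVP in the gas phase. The blind forecast of -22.0 kcal/mol for the reaction energy in electronic energy between the separate, relaxed molecules of the two sides at ωB97M-V/def2-TZVP//B3LYP-D3(BJ)/def2-SVP in the gas phase came out 2.9 kcal/mol too high.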